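Student: How high is the barrier of this step, when one saddle point seems to carry several numbers?

Tutor: Take the step as drawn: `Cn1c(oc2cc(ccc12)NC(=O)CC[N:9](C)Cc1ccccc1)=O.C=C[CH2:4][Br:8]>>C=C[CH2:4][N@+:9](C)(CCC(=O)Nc1ccc2c(c1)oc(=O)n2C)Cc1ccccc1.[Br-:8]`. N9 carries three carbon groups: a methyl group, a benzyl group, and a chain of two methylene units ending at an amide carbonyl. C4 is a methylene carbon bonded to Br8 and to the vinyl group. In the product, N9 carries four carbon groups and a formal positive charge, and Br8 stands alone as bromide with a negative charge. N9-C4 forms and C4-Br8 breaks. As drawn, the step is an SN2 attack on an alkyl halide by a tertiary amine.

Three questions are open. How high does the saddle point stand? How does that height differ from one kind of energy to another? How does it differ from one zero to another?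

One convention comes first: barriers count from the separated molecules, as gas-phase electronic energy, except where stated. Both energies and geometries were taken from a neural network potential, OrbMol v2. In the calculation this step has a barrier of 16.5 kcal/mol in electronic energy above the separate molecules. The path began from one starting conformer.

Now the kind of energy. The other kind to place is free energy, with the low modes treated after Grimme. In that treatment each vibration's entropy lies between that of a harmonic oscillator and that of a free rotor, the softer vibrations sitting nearer the rotor, while zero-point energy and enthalpy stay harmonic. The free-energy figure for this step is a barrier of 32.2 kcal/mol in free energy (low modes treated after Grimme, 1 atm and 298 K) above the separated molecules. In free energy, the barrier from the separate molecules stands 15.7 kcal/mol above its value in electronic energy.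

Then the zero. Two partners offer two places to count from, and the second gives its own figures. Beside the opening number stands a barrier of 25.1 kcal/mol in electronic energy above the two partners' complex. From the complex of both partners the electronic barrier is 8.6 kcal/mol higher than from the separate molecules. The calculation also finds, for the free energy, a barrier of 27.2 kcal/mol in free energy above the complex of the two partners. The potential was built to copy ωB97M-V in def2-TZVPD.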